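Which bonds are made and broken in `C[C:5](C)=[CH:4]O.[H]/[N:3]=[CH:1]\N>>C[C:5]1(C)[C@@H:4](O)[NH:3][C@H:1]1N`, and how high is the barrier of this step? The bonds that change in this step: a carbon-carbon bond forms, a carbon-nitrogen bond forms, a carbon-carbon double bond becomes a single bond and a carbon-nitrogen double bond becomes a single bond; the members of its class, steps that start from two molecules, drawn from a public data set and recomputed here, share this pattern. In the steps of one class the same bonds change and the same ones share an atom; the members have at most 10 non-hydrogen atoms.

One molecule, `C[C:5](C)=[CH:4]O`, is an enol, with its carbon-carbon double bond between C5 and C4. C5 carries two methyl groups, and C4 carries one hydrogen and a hydroxyl group. The other molecule, `[H]/[N:3]=[CH:1]\N`, is formamidine, with its carbon-nitrogen double bond between C1 and N3. C1 carries one hydrogen and an amino group, and N3 carries one hydrogen. C5-C1 forms between the enol carbon that carries the methyl groups and the carbon of formamidine. C4-N3 forms between the enol carbon that carries the hydroxyl group and the nitrogen of the former double bond. In the same step, C5-C4 drops to a single bond and C1-N3 drops to a single bond. At the saddle point the reacting atoms form a ring of four atoms.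

The product, `C[C:5]1(C)[C@H:1](N)[NH:3][C@@H:4]1O`, is an azetidine, a saturated four-membered ring with one nitrogen. C4 now bears the hydroxyl oxygen and N3 on one carbon, C1 bears N3 and the amino nitrogen, and C5 bears C4, C1 and its methyl groups. C4 and C1 are both drawn as stereocentres.

Both barriers count from the separated molecules, at B3LYP-D3(BJ)/def2-SVP, with geometries and harmonic frequencies of that level, as ideal gases at 298.15 K and 1 atm each; in this class two molecules meet at the saddle point. To the electronic barrier are added the changes in zero-point energy and thermal enthalpy and the entropy term, which is minus the temperature times the change in entropy. This step's barrier goes from 51.0 kcal/mol in electronic energy to 64.5 kcal/mol in free energy: by +13.5 kcal/mol. At the saddle point the two partners travel and tumble as one body; the free motion that is lost shows in the entropy term, +13.6 kcal/mol by itself. 82 of this class's steps give a median correction of +13.4 kcal/mol; their middle four fifths span +12.1 kcal/mol to +14.4 kcal/mol; the step told here lies inside that range. The rule to carry over: electronic barrier plus 13.4 kcal/mol gives the barrier in free energy, within 1.3 kcal/mol for at least four in five counted steps. 51.0 kcal/mol plus 13.4 kcal/mol makes 64.4 kcal/mol; computed: 64.5 kcal/mol; the gap, 0.1 kcal/mol, lies inside the margin.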